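`C[Si](C)(C)[C-:7]([CH:1]=[CH2:8])[N+:6](C)=[CH2:9]>>C[Si](C)(C)[C:7]1=[CH:1][CH2:8][CH2:9][N:6]1C`

`C[N+:6]([C-:7](Cl)[CH:1]=[CH2:8])=[CH2:9]>>C[N:6]1[C:7](Cl)=[CH:1][CH2:8][CH2:9]1`

The two reactions drawn here belong to one class: read from left to right, each is a 1,5-electrocyclisation of a C-vinyl azomethine ylide.

Both reactions run on the same skeleton. In each reactant, N6 carries a positive charge, a methyl group, a double bond to the methylene end C9 and a single bond to C7. C7 carries the negative charge and is joined to C1, and C1 is double-bonded to the methylene end C8. That makes an open chain of five heavy atoms, in the order C9, N6, C7, C1, C8. The drawn change is the same in both reactions. C9-C8 forms and joins the two ends of the chain; no bond breaks as drawn. N6-C9 drops to a single bond. C1-C8 drops to a single bond. C7-C1 rises to a double bond. The one group that is changed sits on C7: the trimethylsilyl member has a trimethylsilyl group there, bound through silicon, and the chloro member has a chlorine atom. C7 is the central atom of the chain, two bonds from each of C8 and C9, and it neither gains nor loses a bond as drawn. Each product is a neutral five-membered ring of one nitrogen and four carbons, with one double bond in the ring. The changed group stays on C7 in each product.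

A barrier means, for both members, the height above the reactant at its lowest located minimum; gaps of 1.0 kcal/mol or less are left uncalled; the kind of energy and the level stay the same throughout: electronic energy, at B3LYP-D3(BJ)/def2-SVP; each structure is the one optimised in the gas phase, and the solvent model is laid on it by a single point.

In the gas phase the barrier is 9.2 kcal/mol for the trimethylsilyl member and 12.1 kcal/mol for the chloro member: the trimethylsilyl member has the lower one, by 2.9 kcal/mol.

The trimethylsilyl member comes to a barrier of 9.9 kcal/mol in a conductor-like polarizable continuum model of acetonitrile, the chloro member to one of 13.7 kcal/mol; the trimethylsilyl member's is the lower by 3.8 kcal/mol.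

The change from the gas phase to the conductor-like model of acetonitrile moves the trimethylsilyl member's barrier by +0.7 kcal/mol and the chloro member's by +1.6 kcal/mol; the gap, the chloro member's barrier less the trimethylsilyl member's, goes from +2.9 kcal/mol to +3.8 kcal/mol: a move of 0.9 kcal/mol.

Across 123 counted pairs of 79 reactions in this class, the sizes of the moves have these medians: 0.3 kcal/mol for a barrier, 0.2 kcal/mol for a gap; for eight of ten gaps the move is 1.0 kcal/mol or less; 61 of the pairs have a gap that is called in the gas phase: in the conductor-like model of acetonitrile the order is kept in 44 of these, turned round in none and too close to call in 17; the count holds this pair too.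

With a further pair of the class in view, the estimate of the gap in the conductor-like model of acetonitrile is the gap in the gas phase, to within 1.0 kcal/mol in eight cases of ten; a single barrier moves further, though by less than twice as much: 0.3 kcal/mol in the median against 0.2 kcal/mol; the 1.0 kcal/mol comes from the spread of the gaps' moves and holds nothing of the error of the continuum model.

The gap of this pair moves by 0.9 kcal/mol, which lies within the 1.0 kcal/mol of eight in ten; the trimethylsilyl member has the lower barrier in the gas phase and in the conductor-like model of acetonitrile alike: the order holds.

How often such an estimate holds was counted on some computed cases of the class; for further cases it may hold less often.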